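Notes on the boryl shift, starting from the drawing: `C[B:1](C)[C@H:2]1[CH:9]=[CH:5][CH:6]=[C:7]1CC#N`. The ring has five carbons. B1, with its two methyls, sits on C2, the one saturated ring carbon, and C2 also carries a hydrogen. The double bonds are drawn at C9-C5 and C6-C7. C2 has two ring neighbours, and they differ. C9 carries a hydrogen, while C7 carries the cyanomethyl group. C5 and C6 each carry a hydrogen and stand opposite the boron end of the ring.

That gives a fork, with boron moving to either neighbour. The shift away from the group is drawn as `C[B:1](C)[C@H:2]1[CH:9]=[CH:5][CH:6]=[C:7]1CC#N>>C[B:1](C)[C@@H:9]1[CH:2]=[C:7](CC#N)[CH:6]=[CH:5]1`. Here B1-C9 forms and B1-C2 breaks. C2-C7 and C5-C6 each rise to a double bond, and C9-C5 and C6-C7 each drop to a single bond. In the product, C9 is the saturated carbon and the cyanomethyl group still sits on C7, now a double-bond carbon of a new pair.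

The shift onto the substituted carbon is drawn as `C[B:1](C)[C@H:2]1[CH:9]=[CH:5][CH:6]=[C:7]1CC#N>>C[B:1](C)[C@@:7]1(CC#N)[CH:2]=[CH:9][CH:5]=[CH:6]1`. Here B1-C7 forms and B1-C2 breaks. C2-C9 and C6-C5 each rise to a double bond, and C7-C6 and C5-C9 each drop to a single bond. In this product, C7 carries both boron and the cyanomethyl group, and the other four ring carbons are all double-bond carbons.

The forecaster reasoned that the cyano end would drain electron density from C7. The forecaster argued that an electron-poor boron would need donation from the ring carbon it moves toward. The forecaster reasoned that a depleted C7 would make that move harder. The forecaster expected that the two methyls on boron would pack against the cyanomethyl arm at C7, whereas a move to C9 would meet only a hydrogen. The forecaster judged that this contact would be the main part of the penalty, with the electronic effect as the smaller part. The forecaster thought that the away shift would also gain from keeping the group on a double-bond carbon. The forecaster expected that the shift away from the group would have the lower barrier. The forecaster also guessed a size for the gap between the two paths.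

Energies are given in electronic energy at ωB97M-V/def2-TZVP//B3LYP-D3(BJ)/def2-SVP in the gas phase, unless something else is named, and a barrier is counted from the reactant at its lowest located minimum. The blind forecast that the shift away from the group path would have the lower barrier holds: the barrier in electronic energy above the reactant at its lowest located minimum at ωB97M-V/def2-TZVP//B3LYP-D3(BJ)/def2-SVP in the gas phase on the shift onto the substituted carbon path, 7.4 kcal/mol, is higher than that on the shift away from the group path, 5.1 kcal/mol. Now the size of the gap: the blind forecast of 2.5 kcal/mol for the gap by which the shift away from the group path would lie below the other, both barriers taken in electronic energy above the reactant at its lowest located minimum at ωB97M-V/def2-TZVP//B3LYP-D3(BJ)/def2-SVP in the gas phase, came out 0.2 kcal/mol too large, which counts as a hit.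

On to the transition states. By bond order is meant the Wiberg bond order in the IAO basis, at B3LYP-D3(BJ)/def2-SVP. Take the new bond to boron on each path in turn. B1-C9 has made 58% of its change in bond order at the transition state of the shift away from the group path. B1-C7 has made 59% of its change in bond order at the transition state of the shift onto the substituted carbon path.

Now the two paths as a pair. The shift away from the group path is favoured over the shift onto the substituted carbon path, of the paths computed. As a gap between the two barriers, the barrier in electronic energy above the reactant at its lowest located minimum at ωB97M-V/def2-TZVP//B3LYP-D3(BJ)/def2-SVP in the gas phase of the shift onto the substituted carbon path lies 2.3 kcal/mol above that of the shift away from the group path.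

What sets the two saddle points apart? Placing them side by side, the synchronicity at the transition state of the shift away from the group path, 0.93, is larger than that at the transition state of the shift onto the substituted carbon path, 0.87. For the position along the path, the transition state is central in both paths. For the bonds to boron, the two paths are about the same in the mean share of their change in bond order that the two forming and breaking bonds have made and the share of its change in bond order that B1-C2 has made, all at the transition state.

Then the product ends of the two shifts: the reaction energy in electronic energy between the separate, relaxed molecules of the two sides at ωB97M-V/def2-TZVP//B3LYP-D3(BJ)/def2-SVP in the gas phase on the shift away from the group path, 1.6 kcal/mol, is lower than that on the shift onto the substituted carbon path, 2.8 kcal/mol. The pair of barriers once more, at the level of the geometries: the barrier in electronic energy above the reactant at its lowest located minimum at B3LYP-D3(BJ)/def2-SVP in the gas phase on the shift onto the substituted carbon path, 8.3 kcal/mol, is higher than that on the shift away from the group path, 5.6 kcal/mol.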